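`Fc1c(F)c(F)c([C:5]([CH:2]=[C:7]=[O:10])=[O:1])c(F)c1F.CO[C:4]#[CH:9]>>CO[c:4]1[o:1][c:5](-c2c(F)c(F)c(F)c(F)c2F)[cH:2][c:7](=[O:10])[cH:9]1`

`COC(OC)[C:5](=[O:1])[CH:2]=[C:7]=[O:10].CO[C:4]#[CH:9]>>COC(OC)[c:5]1[o:1][c:4](OC)[cH:9][c:7](=[O:10])[cH:2]1`

Read from left to right, both reactions drawn here are of one class: each is a [4+2] cycloaddition of an alpha-oxoketene with an alkyne to a 4H-pyran-4-one.

The single change between the two structures is the group on C5: a pentafluorophenyl ring in the pentafluorophenyl member, and in the dimethoxymethyl member a dimethoxymethyl group, one carbon bearing two methoxy groups and a hydrogen. Everything else in the drawings is shared. Each member starts from a ketene, with C2 double-bonded to C7 and C7 double-bonded to O10, and C2 carries a ketone whose carbon is C5 and whose oxygen is O1. The partner is the same in both reactions: methoxyacetylene, a terminal alkyne with the methoxy group on C4 and the hydrogen on C9.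

Two bonds form in both members: O1-C4 and C7-C9. No bond breaks outright as drawn. O1-C5 drops to a single bond, C2-C7 drops to a single bond, C4-C9 drops to a double bond, and C5-C2 rises to a double bond.

The changed group sits on C5, which gets no new bond of its own but stands next to O1, an atom that gains one. C7, the other atom of the ketene part that gains one, is two bonds from C5, through C2.

Each product is a six-membered ring holding one oxygen and a ring ketone. Going round, the ring runs O1, C4, C9, C7, C2, C5. O10 stays on C7 as the ketone oxygen, the methoxy group stays on C4 and the changed group stays on C5, so those two groups flank O1.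

Either member's barrier starts from the separated molecules; every barrier below is an electronic energy in the gas phase; each structure is the one optimised at B3LYP-D3(BJ)/def2-SVP, whatever the level of its energy; which barrier is the lower is said only for gaps over 1.0 kcal/mol.

The pentafluorophenyl member's barrier stands at 8.1 kcal/mol and the dimethoxymethyl member's at 11.3 kcal/mol at M06-2X/def2-TZVP; the pentafluorophenyl member's is the lower by 3.2 kcal/mol.

At ωB97M-V/def2-TZVP the barrier is 7.7 kcal/mol for the pentafluorophenyl member and 11.1 kcal/mol for the dimethoxymethyl member; the pentafluorophenyl member's is the lower by 3.4 kcal/mol.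

The pentafluorophenyl member's barrier moves by -0.4 kcal/mol from M06-2X/def2-TZVP to ωB97M-V/def2-TZVP, the dimethoxymethyl member's by -0.2 kcal/mol; the dimethoxymethyl member's barrier less the pentafluorophenyl member's makes a gap of +3.2 kcal/mol before the change and of +3.4 kcal/mol after, a move of 0.2 kcal/mol.

For the 333 pairs counted in this class, which 229 reactions make up, by size, the median move is 0.9 kcal/mol for a barrier and 0.3 kcal/mol for a gap, and eight gaps of ten move by 0.5 kcal/mol or less; where the gap is called at M06-2X/def2-TZVP, in 231 pairs, the order holds at ωB97M-V/def2-TZVP in 212, turns in none and is too close to call in 19; this pair is one of those counted.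

As for a further pair of this class, the estimate of the gap at ωB97M-V/def2-TZVP is the gap at M06-2X/def2-TZVP, to within 0.5 kcal/mol in eight cases of ten; a barrier by itself moves by 0.9 kcal/mol in the median, at least twice as far as a gap (0.3 kcal/mol); these numbers leave aside how near either level comes to the truth.

The gap of this pair moves by 0.2 kcal/mol, which lies within the 0.5 kcal/mol of eight in ten; the pentafluorophenyl member has the lower barrier at M06-2X/def2-TZVP and at ωB97M-V/def2-TZVP alike: the order holds.

How often such an estimate holds was counted on some computed cases of the class; for further cases it may hold less often.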